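Let us start with what the forecaster had in front of it: two drawn molecules, the bonds that change, and the level and medium of the calculation. It had no energy, no geometry and no orbital. On the board we have `[H]/N=[CH:4]/C.C[C:5](=O)[O:3]O>>C[CH:5]=O.[H]/N=[C:4](/C)[O:3]O`. Partner A is `[H]/N=[CH:4]/C`, which bears C4 and H4, and partner B is `C[C:5](=O)[O:3]O`, which bears O3 and C5. Reading the drawing, H4 leaves C4 and goes over to C5, while O3 leaves C5 and goes over to C4. Two bonds break, two bonds form, and the reacting atoms C4, H4, C5 and O3 close a ring of four atoms at the transition state. The products are `CC=O` and `[H]/N=C(/C)OO`.

Now the reasoning from the structures alone. The forecaster pictured the hydrogen moving with its electron pair toward the acyl carbon, and it pictured the peroxy oxygen carrying the electrons of its old bond over to the imine carbon. The forecaster reasoned that the angles at the hydrogen and at the oxygen would be poor in so small a ring, and that the orbitals would overlap badly. It thought that neither molecule would offer much help. The nitrogen lone pair might steady some positive character on the imine carbon, and the carbonyl oxygen might take up some of the incoming hydride character. The forecaster judged that the acyl-oxygen bond of the peracid should be cheap to break, but it expected a costly climb all the same. On geometry, the forecaster argued that making and breaking would be coupled around the ring. The hydrogen should therefore sit about midway between the two carbons, with both of its bonds stretched alike, and the transition state should lie in the middle of the path.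

We turn to the optimised saddle point, and we take the hydrogen to begin with. On the side it is leaving, we find a C4-H4 distance of 1.11 Å at the reactant end of the path and then a C4-H4 distance of 1.44 Å at the transition state. For this bond, the forecast of 1.40 Å for C4-H4 was 0.04 Å too short, which counts as a hit. On the side it is joining, the structure has a C5-H4 distance of 1.28 Å, and the path ends with a C5-H4 distance of 1.12 Å at the product end of the path. The blind forecast of 1.40 Å for C5-H4 at the transition state was 0.12 Å too long, which counts as a hit. The oxygen's two bonds complete the ring, with a C5-O3 distance of 1.80 Å and an O3-C4 distance of 2.04 Å.

How far has each bond come? A word on definitions: the bond orders are of Wiberg's kind, in the IAO basis and the charges are IAO charges. For the hydrogen's pair, C4-H4 has made 63% of its change in bond order at the transition state, and C5-H4 has made 59% of its change in bond order. For the oxygen's pair, C5-O3 has made 58% of its change in bond order, and O3-C4 has made 28% of its change in bond order. Over the whole ring, the four forming and breaking bonds have made 52% of their change in bond order on average. As to where the saddle point lies on the path, the blind forecast that the transition state would be central holds: this is a central transition state. What moves in the imaginary mode? The saddle point has a single imaginary frequency of 879i cm-1, and in it C4-H4 makes up 60% of the stretching of the four forming and breaking bonds in the imaginary mode, while C5-H4 makes up 35% of the stretching of the four forming and breaking bonds in the imaginary mode.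

That leaves the height. Our convention for energies: barriers are counted from the complex of the two partners; unless something else is named they are given in electronic energy, in the gas phase, at B3LYP-D3(BJ)/def2-SVP. With the two other functionals on the same structures, we get a barrier in electronic energy above the complex of the two partners at M06-2X/def2-TZVP//B3LYP-D3(BJ)/def2-SVP in the gas phase that comes to 84.2 kcal/mol. Beside it stands a barrier in electronic energy above the complex of the two partners at ωB97M-V/def2-TZVP//B3LYP-D3(BJ)/def2-SVP in the gas phase that comes to 83.3 kcal/mol. The geometry's own level yields a barrier in electronic energy above the complex of the two partners at B3LYP-D3(BJ)/def2-SVP in the gas phase that comes to 77.7 kcal/mol. Against that number, the blind forecast of 50.0 kcal/mol for the barrier in electronic energy above the complex of the two partners at B3LYP-D3(BJ)/def2-SVP in the gas phase was 27.7 kcal/mol too low.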